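I start with the drawing. The reactant on path 2 is `CO[C:5]1=[CH:2][CH:4]=[CH:9][C@@H:1]1[SiH3:8]`. Its ring has five atoms, all carbon, and two double bonds. C1 is the one saturated ring atom, and it holds a hydrogen and the silyl group, with Si8 as the silicon. C5 sits next to C1 on one side and carries the methoxy group. C9 sits next to C1 on the other side and carries a hydrogen. The double bonds are C5-C2 and C4-C9. Path 1 is drawn from the mirror image, `CO[C:5]1=[CH:2][CH:4]=[CH:9][C@H:1]1[SiH3:8]`, with the same labels on the same atoms. The hand drawn is arbitrary: either enantiomer can take either path.

The silyl group can move from C1 to either ring neighbour, and I write out both moves. Path 2 is `CO[C:5]1=[CH:2][CH:4]=[CH:9][C@@H:1]1[SiH3:8]>>CO[C@@:5]1([SiH3:8])[CH:2]=[CH:4][CH:9]=[CH:1]1`. Here Si8-C1 breaks and Si8-C5 forms. The product, `CO[C:5]1([SiH3:8])[CH:2]=[CH:4][CH:9]=[CH:1]1`, has the silyl group and the methoxy group on one carbon, C5. Path 1 is `CO[C:5]1=[CH:2][CH:4]=[CH:9][C@H:1]1[SiH3:8]>>CO[C:5]1=[CH:1][C@H:9]([SiH3:8])[CH:4]=[CH:2]1`. Here Si8-C1 breaks too, and Si8-C9 forms. The product, `CO[C:5]1=[CH:1][C@H:9]([SiH3:8])[CH:4]=[CH:2]1`, has the silyl group on C9 beside a hydrogen, and the methoxy group stays on a double bond.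

Now the double bonds. On both paths C5-C2 and C4-C9 drop to single bonds, and C2-C4 rises to a double bond. One change differs: C1-C9 rises to a double bond on path 2, C1-C5 on path 1. That is the fork: one bond to silicon breaks, the same on both sides, and the new one goes to C5 or to C9.

Three things are open. What does each saddle point look like? How high does each barrier stand above the shared reactant? And what tells the two saddle points apart?

Before I read any bond at a saddle point, I fix my terms: bond orders are Wiberg bond orders in the IAO basis and charges are IAO charges, at B3LYP-D3(BJ)/def2-SVP. I take path 2 first. Its saddle point has lengths of 2.13 Å for Si8-C5 and 2.24 Å for Si8-C1 at the transition state of path 2. Path 1 gets the same reading. Its saddle point shows lengths of 2.12 Å for Si8-C9 and 2.14 Å for Si8-C1 at the transition state of path 1. I hold those four distances in mind and turn to the heights.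

Energies come next, and one convention covers them: what follows is electronic energy at ωB97M-V/def2-TZVP on geometries from B3LYP-D3(BJ)/def2-SVP in the gas phase wherever nothing else is named, with each barrier counted from the reactant at its lowest located minimum. Each path has one barrier from the shared reactant, and I put the two side by side: from path 2 to path 1 the barrier in electronic energy above the reactant at its lowest located minimum at ωB97M-V/def2-TZVP//B3LYP-D3(BJ)/def2-SVP in the gas phase goes down by 3.8 kcal/mol, from 19.3 kcal/mol to 15.5 kcal/mol. With both heights down, I commit: path 1 is favoured over path 2, of the paths computed. And at the level of the geometries? The barrier in electronic energy above the reactant at its lowest located minimum at B3LYP-D3(BJ)/def2-SVP in the gas phase on path 1, 17.0 kcal/mol, is lower than that on path 2, 20.9 kcal/mol. The two products are worth a look too. The reaction energy in electronic energy between the separate, relaxed molecules of the two sides at ωB97M-V/def2-TZVP//B3LYP-D3(BJ)/def2-SVP in the gas phase on path 1, -0.3 kcal/mol, is lower than that on path 2, 14.1 kcal/mol.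

Now the saddle points themselves, one question at a time. How does the bond that breaks on both paths compare? Si8-C1 at the transition state of path 1, 2.14 Å, is shorter than that bond at the transition state of path 2, 2.24 Å. Where does each saddle point stand along its own path? The transition state of path 2 is late, and the transition state of path 1 is central.

Then the charges. I begin with Si8, the atom that moves. The charge on Si8 at the transition state of path 2, 0.67 e, and that at the transition state of path 1, 0.69 e, are about the same. The receiving carbons carry different labels, and I read each on its own path: path 2 has C5 with a charge of 0.09 e at the transition state of path 2, and path 1 has C9 with a charge of -0.27 e at the transition state of path 1. Next comes C1, the carbon that silicon leaves. The charge on C1 at the transition state of path 1, -0.29 e, is more negative than that at the transition state of path 2, -0.23 e. Does the barrier go along with the charge on C1 at the transition state? In this pair the lower barrier in electronic energy above the reactant at its lowest located minimum at ωB97M-V/def2-TZVP//B3LYP-D3(BJ)/def2-SVP in the gas phase goes with the more negative charge on C1 at the transition state.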